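Start with what you can read off the drawing: `Cl[C:9]1=[CH:3]C[CH:6]=[CH:5]1.C/[N:7]=[CH:8]/c1ccncc1>>C[N:7]1[C@H:6]2C[C@H:3]([C:9](Cl)=[CH:5]2)[C@@H:8]1c1ccncc1`. On the left, chlorine is on C9, which is bonded directly to the reacting carbon C3, while C5 lies between C9 and the other reacting carbon, C6. In the imine, C8 carries the pyridine ring and N7 carries a methyl group. What must change? C3-C8 forms and C6-N7 forms. C8-N7, C3-C9 and C5-C6 each drop to a single bond, and C9-C5 rises to a double bond. The step drawn here, read from left to right, is a hetero-Diels-Alder reaction of a diene with a heterodienophile.

What might you guess from the structures alone? The forecaster reasoned that a neutral imine should be a sluggish partner, with no protonation and no acyl or sulfonyl group on nitrogen. It reasoned that the pyridine ring should help a little, while the methyl group and the lost conjugation with the ring would work against it. The forecaster expected the chlorine to be roughly neutral, since it was not on a bonding terminus. The forecaster judged that the five-membered ring of the diene should be geometrically well suited to the step. For the overall energy, the forecaster reasoned that two sigma bonds replacing two pi bonds should release energy. The forecaster expected the strong carbon-nitrogen pi bond, the bridged framework and the lost conjugation to hold that gain back.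

So how high is the climb? Unless something else is named, an energy here is an electronic energy at ωB97M-V/def2-TZVP on geometries from B3LYP-D3(BJ)/def2-SVP in the gas phase and a barrier is counted from the separated molecules. For the saddle point, the calculation gives a 23.8 kcal/mol barrier at ωB97M-V/def2-TZVP//B3LYP-D3(BJ)/def2-SVP in the gas phase, in electronic energy, above the separated molecules. The blind forecast of 25.0 kcal/mol for the barrier in electronic energy above the separated molecules at ωB97M-V/def2-TZVP//B3LYP-D3(BJ)/def2-SVP in the gas phase was 1.2 kcal/mol too high, which counts as a hit.

Is that the only barrier you can quote? Zero-point energy is the vibrational energy a molecule keeps even at absolute zero. With that term in place, you get a 25.6 kcal/mol barrier at ωB97M-V/def2-TZVP//B3LYP-D3(BJ)/def2-SVP in the gas phase, in electronic energy with zero-point energy, above the separated molecules. Enthalpy brings a 24.9 kcal/mol barrier at ωB97M-V/def2-TZVP//B3LYP-D3(BJ)/def2-SVP in the gas phase, in enthalpy, above the separated molecules. Free energy comes next, with a 39.6 kcal/mol barrier at ωB97M-V/def2-TZVP//B3LYP-D3(BJ)/def2-SVP in the gas phase, in free energy (harmonic, 1 atm), above the separated molecules. Change the treatment of the low modes and you have a 40.2 kcal/mol barrier at ωB97M-V/def2-TZVP//B3LYP-D3(BJ)/def2-SVP in the gas phase, in free energy (low modes after Grimme, 1 atm), above the separated molecules. Now change the standard state: the harmonic treatment brings a 37.7 kcal/mol barrier at ωB97M-V/def2-TZVP//B3LYP-D3(BJ)/def2-SVP in the gas phase, in free energy (harmonic, 1 M), above the separated molecules. The Grimme treatment brings a 38.3 kcal/mol barrier at ωB97M-V/def2-TZVP//B3LYP-D3(BJ)/def2-SVP in the gas phase, in free energy (low modes after Grimme, 1 M), above the separated molecules.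

What if you keep the geometries and change the method? Keeping the structures of the saddle point and of the minima on both sides as B3LYP-D3(BJ)/def2-SVP gave them, the barrier in electronic energy above the separated molecules in the gas phase is 17.6 kcal/mol at B3LYP-D3(BJ)/def2-SVP, 32.9 kcal/mol at B3LYP/6-31G(d), 23.0 kcal/mol at B3LYP-D3(BJ)/def2-TZVP, 23.6 kcal/mol at M06-2X/def2-TZVP and 23.8 kcal/mol at ωB97M-V/def2-TZVP. Take the shifts one at a time. In electronic energy in the gas phase, the change from B3LYP-D3(BJ)/def2-SVP to B3LYP/6-31G(d)//B3LYP-D3(BJ)/def2-SVP raises the barrier, counted from the separated molecules, by 15.3 kcal/mol. In electronic energy in the gas phase, the change from B3LYP-D3(BJ)/def2-SVP to B3LYP-D3(BJ)/def2-TZVP//B3LYP-D3(BJ)/def2-SVP raises the barrier, counted from the separated molecules, by 5.4 kcal/mol. In electronic energy in the gas phase, the change from B3LYP-D3(BJ)/def2-SVP to M06-2X/def2-TZVP//B3LYP-D3(BJ)/def2-SVP raises the barrier, counted from the separated molecules, by 6.0 kcal/mol.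

Where does the step lead? The calculation reports a -16.7 kcal/mol reaction energy at ωB97M-V/def2-TZVP//B3LYP-D3(BJ)/def2-SVP in the gas phase, in electronic energy, between the separate, relaxed molecules of the two sides. The blind forecast of -17.0 kcal/mol for the reaction energy in electronic energy between the separate, relaxed molecules of the two sides at ωB97M-V/def2-TZVP//B3LYP-D3(BJ)/def2-SVP in the gas phase was 0.3 kcal/mol too low, which counts as a hit. The path shows a -11.2 kcal/mol reaction energy at ωB97M-V/def2-TZVP//B3LYP-D3(BJ)/def2-SVP in the gas phase, in electronic energy, between the minima at the two ends of the path. The geometry's own level gives a -7.0 kcal/mol reaction energy at B3LYP-D3(BJ)/def2-SVP in the gas phase, in electronic energy, between the minima at the two ends of the path.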